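Which bonds are made and broken in the step `CCC/[C:6](C)=[S+:9]/[O-:1].c1cc([C:7]#[CH:2])co1>>CCC[C@@:6]1(C)[S:9][O:1][C:7](c2ccoc2)=[CH:2]1`, and what sits at its reacting atoms?

The step drawn here, read from left to right, is a 1,3-dipolar cycloaddition of a sulfine (a thiocarbonyl oxide) to an alkyne. This sulfine has two forms, and this step starts from the one with the larger group on carbon across from the oxygen; its barrier and reaction energy count from that form alone.

Two new bonds have to be made, each joining an end of the sulfine to an end of the alkyne: C6-C2 forms between the sulfine carbon and the terminal alkyne carbon, and O1-C7 forms between the sulfine oxygen and the inner alkyne carbon. No bond breaks. C6-S9, a double bond in the sulfine, drops to a single bond. C2-C7, a triple bond in the alkyne, is a double bond in the product. The sulfine carries a formal positive charge on S9 and a formal negative charge on O1; the product carries neither. At C6 stand a methyl group and a propyl group. C2 bears a hydrogen, and C7 bears a furan ring, attached through a ring carbon that is not next to the ring oxygen. The product has a five-membered ring that runs from C6 through S9, O1, C7 and C2 back to C6. In it, C6 is a stereocentre, with methyl, propyl, S9 and C2 as its four substituents.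

The structures are the gas-phase ones throughout, and a solvent model is laid on them in single-point calculations; the zero of every barrier is the separated molecules; every barrier here is an electronic energy at B3LYP-D3(BJ)/def2-SVP. For this step the calculation gives a barrier of 12.9 kcal/mol in the gas phase and of 15.9 kcal/mol in a conductor-like polarizable continuum model of acetonitrile; that makes a shift of +3.0 kcal/mol. Looking at all 695 counted steps of this class, the median shift of the barrier is +3.1 kcal/mol; eight of ten lie between +1.5 kcal/mol and +4.2 kcal/mol; this step belongs to those counted and lies within that span. Turning to a further step of this class, its barrier in the gas phase plus 3.1 kcal/mol stands for the one in the conductor-like model of acetonitrile, the margin being 1.6 kcal/mol, the span's greatest distance from the median; such a margin leaves the continuum model's own error aside; the margin of this class is larger than half of its median shift (1.6 kcal/mol against 3.1 kcal/mol): in eight of ten counted steps the barrier shifts the same way, by +1.5 kcal/mol at one end and +4.2 kcal/mol at the other. On the present step 12.9 kcal/mol plus 3.1 kcal/mol comes out at 16.0 kcal/mol, and the calculation in the conductor-like model of acetonitrile has 15.9 kcal/mol; the two lie 0.1 kcal/mol apart, inside the margin; the barrier in the gas phase, left as it is, lies 3.0 kcal/mol from the value computed in the conductor-like model of acetonitrile. Oxidised sulfur needs a larger basis than def2-SVP. This step's gas-phase barrier is better taken from ωB97M-V/def2-TZVP, which on the same geometries gives 23.8 kcal/mol.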